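How far along its path does the saddle point of the step `CC(=O)[CH:5]=[N+:6]=[N-:8].C1[CH:4]=[CH:1]1>>CC(=O)[C@@H:5]1[N:6]=[N:8][C@@H:1]2C[C@H:4]12` lie, and where does it stand among the steps of its class?

Two bonds have to be made, C5-C4 and N8-C1. No bond breaks outright. C5-N6 drops to a single bond, and C4-C1 drops to a single bond. N6-N8 is drawn as a double bond on both sides of the arrow. The step drawn here, read from left to right, is a 1,3-dipolar cycloaddition of a diazo compound to an alkene.

The diazo compound is `CC(=O)[CH:5]=[N+:6]=[N-:8]`, diazoacetone. Its reacting chain runs through C5, N6 and N8: C5 is the diazo carbon, N6 the central nitrogen with the formal positive charge, and N8 the terminal nitrogen with the formal negative charge. C5 carries one hydrogen and an acetyl group. The carbonyl carbon of that group is therefore bonded directly to a reacting atom, and it bears the methyl group. The alkene `[CH:1]1=[CH:4]C1` is cyclopropene, a ring of three carbons. Its double bond joins C1 and C4, each of which carries one hydrogen, and the third ring member is a methylene group bonded to both of them.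

The two ends of the chain go to the two ends of the double bond: C5 binds C4, and N8 binds C1. N6 takes no new bond. At the saddle point the reacting atoms form a ring of five atoms, and the acetyl carbonyl group there is s-cis to the reacting C5-N6 double bond.

The product `CC(=O)[C@@H:5]1[N:6]=[N:8][C@@H:1]2C[C@@H:4]21` holds every atom of both reactants. Its five-membered ring runs C5, N6, N8, C1, C4, and N6 and N8 stand side by side in that ring, joined by their double bond. A three-membered ring shares C1 and C4 with it, and the methylene group is the third member of that small ring. C5 now stands between N6 and C4 and still carries its hydrogen and its acetyl group. C1 and C4 still carry one hydrogen each. All atoms of the product are drawn neutral, and its structure is drawn with a defined configuration at C5, C1 and C4. The acetyl group is drawn unchanged on both sides of the arrow.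

How far a bond has come means the share that it has made of its change in Wiberg bond order between the path's two ends; energies are electronic, at B3LYP-D3(BJ)/def2-SVP, in the gas phase, counted from the complex of the two partners. 13.7 kcal/mol is the barrier, -46.7 kcal/mol the reaction energy. At the saddle point C5-C4 measures 2.32 Å (bond order 0.28) and N8-C1 measures 2.27 Å (bond order 0.28). There the two forming bonds have come 27% of their way on the mean; in its class, 657 steps computed alike, the median is 34% and eight of ten lie between 27% and 39%: this step lies at the lower edge of that span, within a point of its end. Up to a reaction energy of -23.3 kcal/mol, their median, these steps make up the more downhill half, with saddle points at a median of 32%; the other half at 37%: in this class the bonds have come less far at the saddle points of the more downhill steps; this step is of the more downhill half. Three classes, computed alike and ordered by their median reaction energies, each with that median and, behind it, the median of how far the bonds have come at its saddle points: an intramolecular Diels-Alder reaction, 166 steps: -36.3 kcal/mol, 35%; this step's class, 657 steps: -23.3 kcal/mol, 34%; a loss of dihydrogen from a cyclohexa-1,4-diene to an arene, 45 steps: -3.4 kcal/mol, 47%. Within 7 points of the median of this step's class: there lie eight of ten or more of its steps, and so much a next step of the class has to allow for; less far the more downhill that next step is. At the more reliable ωB97M-V/def2-TZVP the median reaction energy for this step's class would be about -31 kcal/mol in place of -23.3 kcal/mol.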